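Four nitriles meet one azide: which quantity changes from member to member along with the barrier?

The atoms have to be known before any number can mean something. Take one member as drawn: `COC(=O)C[N:5]=[N+:4]=[N-:8].Fc1cc(F)cc([C:9]#[N:3])c1>>COC(=O)C[n:5]1[n:4][n:8][n:3][c:9]1-c1cc(F)cc(F)c1`. The azide `COC(=O)C[N:5]=[N+:4]=[N-:8]` carries a methylene group with the ester group on N5, N4 stands in the middle of the nitrogen chain and N8 stands at its end. The nitrile `Fc1cc(F)cc([C:9]#[N:3])c1` offers C9 and N3. Two bonds form, N5-C9 and N8-N3, and the drawn product holds a five-membered ring of N5, N4, N8, N3 and C9. The other three members keep this azide and these labels.

What, then, differs? The group on C9, which sits directly on a reacting atom and stays outside the new ring. In the 3,5-difluorophenyl member and in the 3-chlorophenyl member `[N:3]#[C:9]c1cccc(Cl)c1`, C9 is bonded to a carbon of a phenyl ring, and the two fluorines or the one chlorine stand meta to that carbon. In the methoxymethyl member `COC[C:9]#[N:3]` and the 1,3-dioxolan-2-yl member `[N:3]#[C:9]C1OCCO1`, C9 is bonded to a saturated carbon. That carbon bears one oxygen in the methoxymethyl member and two, both in a five-membered ring, in the 1,3-dioxolan-2-yl member. As drawn, then, the four fall into two groups of two: a phenyl ring on C9, or a saturated carbon with oxygen on it.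

The drawings carry no energies, and the height of each climb has to come from the calculation. Here the level is ωB97M-V/def2-TZVP//B3LYP-D3(BJ)/def2-SVP in the gas phase, energies are told in electronic energy and a barrier is measured from the separated molecules, save where something else is named. In rising order of the barrier in electronic energy above the separated molecules at ωB97M-V/def2-TZVP//B3LYP-D3(BJ)/def2-SVP in the gas phase: the 1,3-dioxolan-2-yl member, 19.0 kcal/mol; the methoxymethyl member, 20.5 kcal/mol; the 3,5-difluorophenyl member, 23.8 kcal/mol, and the 3-chlorophenyl member, 24.1 kcal/mol, about the same. The spread comes to a range of 5.1 kcal/mol between the lowest and the highest value of the barrier in electronic energy above the separated molecules at ωB97M-V/def2-TZVP//B3LYP-D3(BJ)/def2-SVP in the gas phase in the series.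

A barrier is one number per member. What has to be known next is the state of the bonds at its top. The bond orders are of Wiberg's kind, in the IAO basis, at B3LYP-D3(BJ)/def2-SVP. Where on the path does the saddle point stand? The transition state is early in all four members. How far have the two new bonds come in one member? N5-C9 has made 33% of its change in bond order at the transition state of the 3,5-difluorophenyl member, and N8-N3 has made 27% of its change in bond order.

How evenly do the two bonds change in each member? The calculation finds a synchronicity of 0.87 at the transition state of the 1,3-dioxolan-2-yl member and a synchronicity of 0.88 at the transition state of the methoxymethyl member. The other two members stand at a synchronicity of 0.90 at the transition state of the 3,5-difluorophenyl member and a synchronicity of 0.91 at the transition state of the 3-chlorophenyl member.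

And the length of the new N5-C9 bond at that point? The optimised structures have an N5-C9 distance of 1.91 Å at the transition state of the 1,3-dioxolan-2-yl member and an N5-C9 distance of 1.91 Å at the transition state of the methoxymethyl member. Beside them stand an N5-C9 distance of 1.91 Å at the transition state of the 3,5-difluorophenyl member and an N5-C9 distance of 1.92 Å at the transition state of the 3-chlorophenyl member.

One quantity remains to be asked about: the energy between the separate molecules of the two sides. In rising order of the reaction energy in electronic energy between the separate, relaxed molecules of the two sides at ωB97M-V/def2-TZVP//B3LYP-D3(BJ)/def2-SVP in the gas phase: the 1,3-dioxolan-2-yl member, -39.4 kcal/mol; the methoxymethyl member, -37.4 kcal/mol; the 3,5-difluorophenyl member, -34.5 kcal/mol; the 3-chlorophenyl member, -33.1 kcal/mol.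

Does the reaction energy go along with the barrier here?

Among the four members, in every pair that differs in both, the lower barrier in electronic energy above the separated molecules at ωB97M-V/def2-TZVP//B3LYP-D3(BJ)/def2-SVP in the gas phase goes with the lower reaction energy between the separate, relaxed molecules of the two sides.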